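`CC[C@@:9]1(c2ccc(C(C)=O)cc2)[CH2:3][C:4](=O)[O:5]1`

Two carbon groups sit on C9 of the reactant: an ethyl group and a benzene ring that carries an acetyl group para to C9, and next to C9 lies the methylene carbon C3. The reaction as drawn is `CC[C@@:9]1(c2ccc(C(C)=O)cc2)[CH2:3][C:4](=O)[O:5]1>>CC[C:9](c1ccc(C(C)=O)cc1)=[CH2:3].O=[C:4]=[O:5]`. As drawn, from left to right, this step is a loss of carbon dioxide from a beta-lactone ([2+2] cycloreversion to an alkene).

The lactone ring of the reactant has four members. Within it, C9 is bonded to C3 and to O5, C3 links C9 to C4, and C4 is the carbonyl carbon, which bears the exocyclic oxygen and is joined to O5. C9 carries no hydrogen and is the stereocentre of the reactant, drawn with one defined configuration; neither product has a stereocentre. The right side holds two molecules. One is the alkene `[CH2:3]=[C:9](CC)c1ccc(C(C)=O)cc1`, with C3 as its methylene end and C9 as the end that bears the ethyl group and the acetyl-substituted benzene ring. The other is carbon dioxide, `O=[C:4]=[O:5]`, made up of C4, O5 and the former exocyclic oxygen. Two ring bonds break, C3-C4 and C9-O5, and these two share no atom. C3-C9 rises to a double bond, and O5-C4 rises to a double bond. No pair of atoms that is unbonded on the left is bonded on the right, and the one molecule of the left side is divided between the two of the right side.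

All energies are electronic energies in the gas phase; by reaction energy is meant the difference between the separate, relaxed molecules of the two sides; one set of geometries, optimised at B3LYP-D3(BJ)/def2-SVP, serves both levels. For this step the calculation gives a reaction energy of -8.2 kcal/mol at M06-2X/def2-TZVP and of -6.1 kcal/mol at ωB97M-V/def2-TZVP: a shift of +2.1 kcal/mol. Among the 172 steps counted for this class, the median shift is +1.9 kcal/mol and eight of ten fall between +1.2 kcal/mol and +2.3 kcal/mol; this step is among those counted and lies inside that span. For a further step of this class, the estimate of the reaction energy at ωB97M-V/def2-TZVP is the value at M06-2X/def2-TZVP plus 1.9 kcal/mol, with a margin of 0.7 kcal/mol, that span's farthest reach from its median; such a margin covers the move from one level to the other and says nothing of the error left at the second. On this step: -8.2 kcal/mol plus 1.9 kcal/mol gives -6.3 kcal/mol, against -6.1 kcal/mol at ωB97M-V/def2-TZVP, a gap of 0.2 kcal/mol, inside the margin.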